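What the forecaster could see was the drawn reaction, `Clc1ccc([C:3]([O:5][CH2:7][CH:1]=[CH2:6])=[CH2:8])cc1>>Clc1ccc([C:3](=[O:5])[CH2:8][CH2:6][CH:1]=[CH2:7])cc1`, the list of bonds that change, and the method that was going to be applied. What it could not see was any energy, any distance or any bond order from the calculation. The case is therefore a clean one for asking how close reasoning from structures alone can come.

The structures themselves say a good deal. In the reactant `[CH2:6]=[CH:1][CH2:7][O:5][C:3](=[CH2:8])c1ccc(Cl)cc1` the oxygen O5 links two unsaturated pieces. On one side stands C3, which carries the chlorophenyl ring and is doubly bonded to the methylene carbon C8. On the other side stands the allyl chain, in which C7 is attached to O5, C1 is the middle carbon and C6 is the terminal methylene carbon. In the product `[CH2:7]=[CH:1][CH2:6][CH2:8][C:3](=[O:5])c1ccc(Cl)cc1` the allyl chain has moved to carbon. C8-C6 forms. O5-C7 breaks. C3-O5 rises to a double bond, and C7-C1 rises to a double bond as well. C8-C3 drops to a single bond, and so does C1-C6. The six atoms C3, O5, C7, C1, C6 and C8 are the ones that take part, and at the transition state they form a ring of six atoms in a chair shape.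

From this the forecaster reasoned toward four commitments. It reasoned that neither reacting terminus carries a group that would stabilise a dissociated intermediate, so that both bond changes should happen in a single event. It expected the ether bond to be stretched at the saddle point but still recognisable as a bond, since it thought of this bond as a relatively weak one. The new carbon-carbon contact should still be long at that point, in the forecaster's view. The forecaster argued that trading a carbon-carbon double bond and a carbon-oxygen single bond for a carbonyl group and a carbon-carbon single bond should release energy, and it inferred that the saddle point would keep reactant character and would lie early. For the barrier, the forecaster pictured the parent allyl vinyl ether in a chair arrangement as the reference. It thought that the aryl group would raise the value slightly by stabilising the reactant, and that the remote chlorine should change nothing of note.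

Geometry comes before energy. In the optimised reactant the ether bond shows an O5-C7 distance of 1.43 Å at the reactant end of the path, and the saddle point has an O5-C7 distance of 1.87 Å at the transition state. The forecast of 1.95 Å for O5-C7 came out 0.08 Å too long, which counts as a hit. The other end of the ring is the carbon-carbon contact, for which the optimised saddle point has a C8-C6 distance of 2.31 Å, against a C8-C6 distance of 1.55 Å at the product end of the path. On this distance, the blind forecast of 2.25 Å for C8-C6 at the transition state came out 0.06 Å too short, which counts as a hit.

How far the electronic reorganisation has come is a separate question from the distances, and it needs a definition: bond orders are Wiberg bond orders in the IAO basis and charges are IAO charges, at B3LYP-D3(BJ)/def2-SVP. For the ether bond, O5-C7 stands at 48% of its change in bond order at the transition state. For the new bond, C8-C6 stands at 33% of its change in bond order. The four bonds that only change their order can be read alongside: the calculation finds a C3-O5 bond order of 1.31 and a C7-C1 bond order of 1.35, and on the other side a C8-C3 bond order of 1.47 and a C1-C6 bond order of 1.55. As a summary measure, on average the two forming and breaking bonds stand at 41% of their change in bond order. The same analysis yields a synchronicity of 0.82 at the transition state, and the path runs in one stage. Where the saddle point stands along the path is the next matter: the blind forecast that the transition state would be early does not hold: the transition state is central.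

The energies remain, and a convention is needed for them: energies are given in electronic energy at ωB97M-V/def2-TZVP//B3LYP-D3(BJ)/def2-SVP in the gas phase, unless something else is named, and a barrier is counted from the reactant at its lowest located minimum. For the overall change the computed result is a reaction energy in electronic energy between the separate, relaxed molecules of the two sides at ωB97M-V/def2-TZVP//B3LYP-D3(BJ)/def2-SVP in the gas phase that comes to -20.7 kcal/mol. The choice of functional can be checked on the same geometries: the barrier in electronic energy above the reactant at its lowest located minimum in the gas phase, always with the saddle point and the minima on both sides as optimised at B3LYP-D3(BJ)/def2-SVP, comes to 24.7 kcal/mol at B3LYP-D3(BJ)/def2-SVP, 23.7 kcal/mol at B3LYP-D3(BJ)/def2-TZVP, 29.2 kcal/mol at M06-2X/6-311+G(d,p), 29.0 kcal/mol at M06-2X/6-31G(d) and 29.6 kcal/mol at ωB97M-V/def2-TZVP. As to the height of the climb, the blind forecast of 28.5 kcal/mol for the barrier in electronic energy above the reactant at its lowest located minimum at ωB97M-V/def2-TZVP//B3LYP-D3(BJ)/def2-SVP in the gas phase came out 1.1 kcal/mol too low, which counts as a hit.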